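Exam question: which bonds have to be made and broken, and between which labelled atoms, in the step `C[C:6](=[CH2:7])[CH-:3][N+:5]#[C:9]c1c(F)c(F)c(F)c(F)c1F>>C[C:6]1=[CH:3][N:5]=[C:9](c2c(F)c(F)c(F)c(F)c2F)[CH2:7]1`? As drawn, from left to right, this step is a 1,5-electrocyclisation of a C-vinyl nitrile ylide.

The bond to be made is C9-C7, between two carbons that share no bond in the reactant. No link between two atoms is broken outright; the other changes are changes of bond type. C6-C7 drops to a single bond. C3-C6 rises to a double bond. The carbon-nitrogen triple bond of the reactant appears in the product as a carbon-nitrogen double bond. Counted on the drawing, the lone pair on C3 supplies the second bond of C3-C6, the second bond of C6-C7 supplies C9-C7, and one bond of the triple bond ends as a lone pair on N5.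

The reactant `[CH2:7]=[C:6](C)[CH-:3][N+:5]#[C:9]c1c(F)c(F)c(F)c(F)c1F` is an open chain with a formal negative charge on C3 and a formal positive charge on N5, two adjacent atoms. The product `C[C:6]1=[CH:3][N:5]=[C:9](c2c(F)c(F)c(F)c(F)c2F)[CH2:7]1` is a five-membered ring with one nitrogen atom in it, and it carries no formal charge. Of the two atoms joined by the new bond, C7 is a methylene end with two hydrogens, and C9 bears a pentafluorophenyl group, a benzene ring with five fluorine atoms. C6 bears a methyl group, and C3 bears one hydrogen. C7 is the one ring atom with no double bond in the product.

The class is one in which one molecule becomes another; the two reaction energies told here are taken between the reactant and the product, each at its lowest located minimum, as the product side's energy less the reactant side's; the geometries, the harmonic frequencies and the energies all come from one level, B3LYP-D3(BJ)/def2-SVP in the gas phase; free energies are for ideal gases at 298.15 K, each species at 1 atm. The correction of this step is +2.5 kcal/mol: its reaction energy is -40.4 kcal/mol in electronic energy and -37.9 kcal/mol in free energy. The entropy term alone comes to +1.7 kcal/mol: as many molecules leave as entered, and what changes is mostly vibration; zero-point energy and thermal enthalpy make up the other +0.8 kcal/mol of the correction. Across all classes, over 14,077 computed steps in which one molecule becomes another (none larger than 26 non-hydrogen atoms), the middle one of the corrections is 0.0 kcal/mol; four in five stay between -1.7 kcal/mol and +2.8 kcal/mol; a step of an unknown class can go by its electronic reaction energy alone, give or take 2.8 kcal/mol. Counting this class alone, 99 steps give a median correction of +3.4 kcal/mol, four in five between +2.6 kcal/mol and +4.0 kcal/mol; this step lies under that range. The class's rule gives a further step's reaction energy in free energy as its electronic reaction energy plus 3.4 kcal/mol, give or take 0.8 kcal/mol, that range's farthest reach from its median; it is the correction's spread that the margin measures: how accurate the reaction energy is at this level is another matter. Worked on this step, the rule by the count of molecules keeps -40.4 kcal/mol; computed: -37.9 kcal/mol; 2.5 kcal/mol apart, inside the count's margin of 2.8 kcal/mol. The class's rule yields -40.4 kcal/mol plus 3.4 kcal/mol, that is -37.0 kcal/mol, and leaves 0.9 kcal/mol to the computed -37.9 kcal/mol: outside the class's margin of 0.8 kcal/mol; on this step the class's rule is the closer of the two. B3LYP-D3(BJ)/def2-SVP puts this step's electronic reaction energy too high: on the same geometries ωB97M-V/def2-TZVP gives -48.2 kcal/mol.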